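What has to happen to the bonds? In `[NH2:5][NH:2][CH2:3][CH3:1]` the methyl carbon C1 is joined to C3, and H5 is bound to the terminal nitrogen N5. The products are `[H]/[N:5]=[NH+:2]\[CH2-:3]` and methane, `[CH4:1]`. Reading one side against the other gives this much: C3-C1 breaks, N5-H5 breaks, and C1-H5 forms. The methyl group departs with a hydrogen taken from the other end of the chain. What remains is a chain of three heavy atoms, drawn with a positive formal charge on N2 and a negative one on C3. In the drawing N2-N5 rises to a double bond.

How do the reacting atoms come within reach of each other? At the saddle point C1, C3, N2, N5 and H5 form a ring of five atoms. The saddle point and the minima on both sides of it were optimised at B3LYP-D3(BJ)/def2-SVP in the gas phase; each further level named below is a single point on those structures.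

A sceptic now has two questions. How high is the climb to this saddle point? And how does that number depend on the level that is asked? Before any energy is quoted, the convention has to be fixed: unless something else is named, an energy here is an electronic energy at B3LYP-D3(BJ)/def2-SVP in the gas phase, and a barrier is counted from the minimum at the reactant end of the path.

With that settled, the heights can be told: the barrier in electronic energy above the minimum at the reactant end of the path in the gas phase, always with the saddle point and the minima on both sides as optimised at B3LYP-D3(BJ)/def2-SVP, comes to 71.0 kcal/mol at B3LYP-D3(BJ)/def2-SVP, 71.5 kcal/mol at B3LYP/def2-SVP and 77.5 kcal/mol at M06-2X/def2-TZVP.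

What does the step cost between its two ends? The geometry's own level yields a reaction energy of 27.3 kcal/mol in electronic energy between the minima at the two ends of the path at B3LYP-D3(BJ)/def2-SVP in the gas phase. The single point with the dispersion term left off gives a reaction energy of 26.0 kcal/mol in electronic energy between the minima at the two ends of the path at B3LYP/def2-SVP//B3LYP-D3(BJ)/def2-SVP in the gas phase. From the third level comes a reaction energy of 32.5 kcal/mol in electronic energy between the minima at the two ends of the path at M06-2X/def2-TZVP//B3LYP-D3(BJ)/def2-SVP in the gas phase.

What remains to be known is the shift of the barrier against the geometry's own level, taken in the same order of levels. For the second level, going from B3LYP-D3(BJ)/def2-SVP to B3LYP/def2-SVP//B3LYP-D3(BJ)/def2-SVP, in electronic energy in the gas phase, moves the barrier, counted from the minimum at the reactant end of the path, by 0.4 kcal/mol, which counts as about the same. For the third, going from B3LYP-D3(BJ)/def2-SVP to M06-2X/def2-TZVP//B3LYP-D3(BJ)/def2-SVP, in electronic energy in the gas phase, raises the barrier, counted from the minimum at the reactant end of the path, by 6.5 kcal/mol.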